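A carbonyl group and a diazo group sit side by side in the reactant of `Br[CH2:8][C:3]([CH:4]=[N+:1]=[N-:7])=[O:6]>>[N:7]#[N:1].Br[CH2:8][CH:4]=[C:3]=[O:6]`: C3 bears O6, and C4 bears the two nitrogens N1 and N7.

As drawn, from left to right, this step is a Wolff rearrangement.

What does each reacting atom carry at the start? C3 is the carbonyl carbon, with a double bond to O6 and single bonds to C4 and C8. C8 belongs to a bromomethyl group and bears the bromine and two hydrogens. C4 bears one hydrogen and has a double bond to N1, and N1 has a double bond to N7. The formal positive charge stands on N1 and the formal negative charge on N7. The three carbons form an open chain with C3 in the middle, and the reactant holds no ring.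

What happens to the nitrogens? C4-N1 breaks. N1 and N7 make up a molecule of dinitrogen, in which N1-N7 is a triple bond, drawn double on the left of the arrow. Dinitrogen carries no formal charge.

What happens at the carbons? C8-C3 breaks and C8-C4 forms, so the bromomethyl group stands on C3 on the left of the arrow and on C4 on the right. C8 keeps its bromine and both hydrogens throughout. C3-C4 rises to a double bond. C3-O6 is drawn as a double bond on both sides of the arrow.

What is new in the second product? It is a ketene, again an open chain of three carbons, now with C4 in the middle. C3 bears two double bonds, to C4 and to O6, and no other group. C4 bears its hydrogen and the bromomethyl group.

B3LYP-D3(BJ)/def2-SVP for energies, geometries and harmonic frequencies alike, an ideal gas at 298.15 K and 1 atm; in this class one molecule passes through the saddle point, and barriers count from the reactant at its lowest located minimum. From electronic to Gibbs free energy a barrier adds three changes: zero-point energy, thermal enthalpy, and entropy times minus the temperature. The barrier goes from 46.7 kcal/mol in electronic energy to 41.8 kcal/mol in free energy: by -4.9 kcal/mol. One molecule keeps its translation and nearly all its rotation: the entropy term alone comes to -1.9 kcal/mol. In the 104 reactions counted for this class the median correction is -4.9 kcal/mol, four in five from -5.6 kcal/mol to -3.6 kcal/mol; here it lies inside that range. Taking 4.9 kcal/mol off the electronic barrier of each of these reactions gave the one in free energy to within 1.3 kcal/mol in at least four cases in five: the margin to keep. For this reaction the median correction gives 41.8 kcal/mol, the computed barrier 41.8 kcal/mol: a gap of 0.0 kcal/mol, inside the margin. This step's electronic barrier is better taken from ωB97M-V/def2-TZVP, which on the same geometries gives 36.3 kcal/mol.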